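The opening thought on seeing `CCC(=O)[N-:2][N+:8](C)=[CH2:1].CCO[C:3]#[CH:5]>>CCO[C:3]1=[CH:5][CH2:1][N:8](C)[N:2]1C(=O)CC` concerns the positive nitrogen N8 and the methylene carbon C1 double-bonded to it. Next to N8 stands N2, with a negative charge and an acyl group, and N8 also carries a methyl group. On the other molecule an ethoxy group sits on C3 of the triple bond, and C5 keeps its hydrogen. The product as drawn is a five-membered ring that holds both nitrogens and a double bond between the former alkyne carbons. As drawn, from left to right, this step is a 1,3-dipolar cycloaddition of an azomethine imine to an alkyne. Partner A is `[CH2:1]=[N+:8](C)[N-:2]C(=O)CC`, which bears C1, N2 and N8, and partner B is `[CH:5]#[C:3]OCC`, which bears C3 and C5. Two bonds form, C1-C5 and N2-C3, and C1-N8 drops to a single bond.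

The forecaster reasoned that N8 would pull density away from C1 and make that carbon the electrophilic end of partner A. It reasoned that the acyl group would spread the charge of N2 into the carbonyl and leave a soft nucleophilic end of reduced strength. The forecaster expected the ethoxy oxygen of partner B to push density into the triple bond; that should make C5 the nucleophilic end and C3 the electrophilic end. The forecaster concluded that C5 would attack C1 and that N2 would close onto C3. It argued that this matching of ends should give a low barrier. The C1-C5 contact should lead the way, with N2-C3 still long because the acyl group should hold that nitrogen back. The forecaster expected the transition state to come early on the path. The forecaster guessed a figure for the barrier and for each of the two new distances, with N2-C3 the longer one.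

Now for the calculation. The saddle point of this step has a single imaginary frequency of 354i cm-1. The motion across it can be shared out between the new contacts. Of the stretching of the two forming bonds in the imaginary mode, C1-C5 makes up 77%. From the two partners to the ring, the path runs in one stage.

The carbon-carbon contact is the natural place to start on the geometry. The optimised structure has C1-C5 at 2.12 Å at the transition state. The forecast of 2.12 Å for C1-C5 is exactly the calculated value and counts as a hit. In the ring as formed, the calculation has C1-C5 at 1.51 Å at the product end of the path. The carbon-nitrogen contact comes next. At the saddle point the structure shows N2-C3 at 2.66 Å at the transition state. The forecast of 2.60 Å for N2-C3 is 0.06 Å shorter than the calculated value and counts as a hit. The ring itself carries N2-C3 at 1.42 Å at the product end of the path.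

Next comes the price of reaching this geometry. Here the level is ωB97M-V/def2-TZVP//B3LYP-D3(BJ)/def2-SVP in the gas phase, energies are told in electronic energy and a barrier is measured from the complex of the two partners, save where something else is named. The calculation gives a 13.1 kcal/mol barrier at ωB97M-V/def2-TZVP//B3LYP-D3(BJ)/def2-SVP in the gas phase, in electronic energy, above the complex of the two partners. The blind forecast of 11.0 kcal/mol for the barrier in electronic energy above the complex of the two partners at ωB97M-V/def2-TZVP//B3LYP-D3(BJ)/def2-SVP in the gas phase lies 2.1 kcal/mol under the calculated value. The whole step comes to a reaction energy of -60.4 kcal/mol at ωB97M-V/def2-TZVP//B3LYP-D3(BJ)/def2-SVP in the gas phase, in electronic energy, between the minima at the two ends of the path.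

Where does the cost of the saddle point sit? Bending the charged molecule takes 12.3 kcal/mol of electronic energy to distort partner A into its transition-state shape at B3LYP-D3(BJ)/def2-SVP in the gas phase. The alkyne asks for 8.3 kcal/mol of electronic energy to distort partner B into its transition-state shape at B3LYP-D3(BJ)/def2-SVP in the gas phase. Against these stands an electronic interaction energy of -18.9 kcal/mol between the two distorted partners at the transition state at B3LYP-D3(BJ)/def2-SVP in the gas phase.

The frontier orbitals are worth a look as well. For the charged molecule the calculation places the HOMO of partner A at -6.2 eV at B3LYP-D3(BJ)/def2-SVP and the LUMO of partner A at -1.5 eV at B3LYP-D3(BJ)/def2-SVP. The alkyne has the HOMO of partner B at -6.5 eV at B3LYP-D3(BJ)/def2-SVP and the LUMO of partner B at 1.3 eV at B3LYP-D3(BJ)/def2-SVP. Pairing these across the two molecules, the gap from the HOMO of partner B to the LUMO of partner A at B3LYP-D3(BJ)/def2-SVP, 5.0 eV, is smaller than the gap from the HOMO of partner A to the LUMO of partner B at B3LYP-D3(BJ)/def2-SVP, 7.5 eV.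

The last question is how far along the path the saddle point stands. By bond order is meant the Wiberg bond order in the IAO basis, by charge the IAO charge, at B3LYP-D3(BJ)/def2-SVP. Looking at the new contacts, the structure has C1-C5 with a bond order of 0.36 at the transition state and N2-C3 with a bond order of 0.13. Among the bonds already in place, it has C1-N8 with a bond order of 1.40 and C5-C3 with a bond order of 2.40. On the methylene carbon the path starts with a charge of -0.21 e on C1 at the reactant end of the path, and the saddle point has a charge of -0.14 e on C1 at the transition state. Measured as a share of the way, C1-C5 has covered 35% of the way to its product bond order, and N2-C3 has covered 13% of the way to its product bond order. On average the two forming bonds stand at 24% of their change in bond order. The blind forecast that the transition state would be early holds: this is an early transition state.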